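Question: for the rearrangement `Fc1ccc([C:2]#[C:5][CH2:6][O:8][CH:9]=[CH2:4])cc1>>Fc1ccc([C:2]([CH2:4][CH:9]=[O:8])=[C:5]=[CH2:6])cc1`, follow the reacting bonds along the computed path and state where the transition state lies and how high the barrier is.

One bond has to be made, C4-C2, and one has to be broken, O8-C6. The rest of the change is a shift of bond orders around these two. In the reactant `Fc1ccc([C:2]#[C:5][CH2:6][O:8][CH:9]=[CH2:4])cc1` the atom C2 bears the fluorophenyl ring and is joined to C5 by a triple bond. C5 carries the methylene carbon C6, and C6 is bonded to the ether oxygen O8. On the far side of O8 stands a vinyl group, made up of C9 and the terminal methylene carbon C4. In the product `Fc1ccc([C:2]([CH2:4][CH:9]=[O:8])=[C:5]=[CH2:6])cc1` the carbon C4 is bonded to C2, and O8 is no longer attached to C6. C9-O8 rises to a double bond, which gives an aldehyde group. C4-C9 drops to a single bond. C6-C5 rises to a double bond, while the triple bond C5-C2 becomes a double bond, and C2, C5 and C6 make up an allene unit. Counting round from C2 through C5, C6, O8 and C9 to C4 gives the six reacting atoms, and they form a ring of six atoms at the transition state.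

The structures leave several things open. How far apart are C4 and C2 at the start of the stretch in which the bonds change, and what is the energy there? Where on that stretch does the transition state come? Does the path have one stage or several? How high is the barrier?

Two conventions are needed to read the numbers. For the energies, the level is B3LYP-D3(BJ)/def2-SVP in the gas phase and the energies are given in electronic energy, unless something else is named; a barrier is counted from the minimum at the reactant end of the path. For the bonds, the bond orders are of Wiberg's kind, in the IAO basis.

Begin near the reactant end and look at the gap across the ring between the vinyl terminus and the alkyne carbon, and at the ether bond opposite to it. 4% into the stretch of the path in which the bonds change, the electronic energy at B3LYP-D3(BJ)/def2-SVP in the gas phase stands at 16.0 kcal/mol above the minimum at the reactant end of the path; C4-C2 is 2.60 Å long (bond order 0.05), O8-C6 is 1.47 Å long (0.88).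

As to the shape of the whole path, the path has a single stage. On the location of the saddle point, the transition state comes at 39% of the stretch of the path in which the bonds change. As a description of its character, judged by how far the bond changes have come, the transition state is central.

The progress of each of the two main bonds can be located by its own marker. For the bond being made, C4-C2 is half changed at 52% of the stretch of the path in which the bonds change. For the bond being broken, O8-C6 is half changed at 39% of that stretch.

Next, look at the same two distances at a point beyond the saddle point, where both contacts of the ring are partial bonds. 49% into the stretch of the path in which the bonds change, the electronic energy at B3LYP-D3(BJ)/def2-SVP in the gas phase stands at 26.5 kcal/mol above the minimum at the reactant end of the path; C4-C2 is 2.14 Å long (bond order 0.45), O8-C6 is 1.97 Å long (0.33).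

What remains is the height of the path at its top. The geometry level yields a barrier of 28.1 kcal/mol in electronic energy above the minimum at the reactant end of the path at B3LYP-D3(BJ)/def2-SVP in the gas phase. A single-point energy on the same geometries yields a barrier of 32.8 kcal/mol in electronic energy above the minimum at the reactant end of the path at ωB97M-V/def2-TZVP//B3LYP-D3(BJ)/def2-SVP in the gas phase.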